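Begin at the reactant end of the path, with the drawing itself: `CC(=O)/[C:3](C)=[S+:5]/[O-:2].FC(F)(F)[C:9]#[CH:6]>>CC(=O)[C@:3]1(C)[S:5][O:2][C:9](C(F)(F)F)=[CH:6]1`. As drawn, from left to right, this step is a 1,3-dipolar cycloaddition of a sulfine (a thiocarbonyl oxide) to an alkyne. This sulfine has two forms, and this step starts from the one with the larger group on carbon across from the oxygen; its barrier and reaction energy count from that form alone.

Check it atom by atom. On the left, C3 carries a methyl group and the carbonyl group and is double-bonded to S5, and S5 in turn carries O2. S5 bears the positive formal charge, O2 the negative one. In the second molecule, C9 bears the trifluoromethyl group, C6 bears a hydrogen, and the two are joined by a triple bond. On the right stands a five-membered ring. Walk around it: C3, S5, O2, C9, C6 and back to C3. The methyl group and the carbonyl group are still on C3, and the trifluoromethyl group is still on C9. Two bonds form, C3-C6 and O2-C9. C3-S5 drops to a single bond, and the bond between C6 and C9 is drawn double in the ring. C3 and O2 are the two ends of the sulfine's three-atom chain through S5, and each takes up one carbon of the alkyne.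

The drawing leaves distances and energies open, and for those the calculation has to speak. What follows is electronic energy at B3LYP-D3(BJ)/def2-SVP in the gas phase, with each barrier counted from the complex of the two partners, wherever nothing else is named. Bond orders are Wiberg bond orders in the IAO basis and charges are IAO charges.

Take the distances, the plainest thing to check. How far apart do C3 and C6 stand, and O2 and C9, where the stretch of changing bonds opens? In the calculation, 1% into the stretch of the path in which the bonds change, the electronic energy at B3LYP-D3(BJ)/def2-SVP in the gas phase stands at 9.8 kcal/mol above the complex of the two partners; C3-C6 is 2.65 Å long (bond order 0.05), O2-C9 is 2.48 Å long (0.06).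

Next, the saddle point. Where does the transition state lie? On the computed path, 38% of the stretch of the path in which the bonds change lies before the transition state. And how far have C3-C6 and O2-C9 moved there, taken as a pair? At the transition state the two forming bonds stand, on average, at 30% of their change in bond order; under 40% counts as early and over 60% as late, so it is early; the per cent of the stretch measures something else, the place on the way. The path runs in one stage.

How high is that saddle point? The climb comes out as a barrier of 18.8 kcal/mol at B3LYP-D3(BJ)/def2-SVP in the gas phase, in electronic energy, above the complex of the two partners. Beside it stands a barrier of 25.9 kcal/mol at ωB97M-V/def2-TZVP//B3LYP-D3(BJ)/def2-SVP in the gas phase, in electronic energy, above the complex of the two partners.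

A saddle point is one place on the path, and a sceptic asks for a second look on its other side, at the same two pairs of atoms, C3 with C6 and O2 with C9. How long are C3-C6 and O2-C9 there? On the computed path, 74% into the stretch of the path in which the bonds change, the electronic energy at B3LYP-D3(BJ)/def2-SVP in the gas phase stands at 7.8 kcal/mol below the complex of the two partners; C3-C6 is 1.85 Å long (bond order 0.81), O2-C9 is 1.69 Å long (0.81).

Still, at 74% of that stretch the path is not yet at its end: the energy there lies 50.0 kcal/mol above the minimum at the product end of the path. The calculation finds a -57.8 kcal/mol reaction energy at B3LYP-D3(BJ)/def2-SVP in the gas phase, in electronic energy, between the minima at the two ends of the path. The def2-SVP basis is too small for the bonds of oxidised sulfur. This step's reaction energy is better taken from ωB97M-V/def2-TZVP, which on the same geometries gives -50.0 kcal/mol.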